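You begin with the bonds that have to be made and broken, and you read them off this drawing: `FC(F)(F)c1ccc([C:3](=[O:6])[N-:7][N+:2]#[C:1]c2ccccc2)cc1>>FC(F)(F)c1ccc(-[c:3]2[o:6][c:1](-c3ccccc3)[n:2][n:7]2)cc1`.

As drawn, from left to right, this step is a ring closure of an N-acyl nitrile imine to a 1,3,4-oxadiazole.

Which bond is new on the product side? C1-O6 forms, and it is the one new link between two atoms in the drawing. Which bond is gone? None: no pair of atoms joined in the reactant comes apart.

Now take the reactant, on the left. It holds an open chain of five atoms, running O6, C3, N7, N2, C1. C3 is a carbonyl carbon, double-bonded to O6 and single-bonded to N7. N7 carries a formal negative charge and N2 a formal positive charge, and N2 is triple-bonded to C1. What sits on the two carbons? C1 bears a phenyl ring. C3 bears a benzene ring with a trifluoromethyl group para to the point of attachment.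

And the product, on the right? It is a neutral molecule with no formal charges, built on a five-membered ring of O6, C1, N2, N7 and C3. O6 stands between the two ring carbons, and the two nitrogens are neighbours. Write that ring with localised bonds, and you can read off the remaining changes. C3-O6 drops to a single bond. N7-C3 rises to a double bond. C1-N2, triple in the reactant, is a double bond in the product.

A reaction energy is the difference between the reactant and the product, each at its lowest located minimum; electronic energies in the gas phase are used throughout; one set of geometries, optimised at B3LYP-D3(BJ)/def2-SVP, serves both levels.

The reaction energy of this step is -30.5 kcal/mol at B3LYP/def2-SVP, -31.4 kcal/mol at B3LYP-D3(BJ)/def2-SVP: a shift of -0.9 kcal/mol.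

Among the 134 steps counted for this class, the shift has a median of -0.9 kcal/mol, eight of ten from -1.0 kcal/mol to -0.5 kcal/mol; this step, one of those counted, lies inside that span.

On a further step of the class, the reaction energy at B3LYP-D3(BJ)/def2-SVP is estimated as the one at B3LYP/def2-SVP less 0.9 kcal/mol, allowing 0.4 kcal/mol, as far as that span reaches from the median; the margin is on the shift between the two levels alone, not on how accurate either level is.

On this step -30.5 kcal/mol less 0.9 kcal/mol gives -31.4 kcal/mol, which is the value computed at B3LYP-D3(BJ)/def2-SVP to the tenth. B3LYP-D3(BJ)/def2-SVP puts this step's reaction energy too high: on the same geometries ωB97M-V/def2-TZVP gives -39.7 kcal/mol.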